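Question: for the endo cycloaddition of `C/C=C/C=C/Cl` with `C=CC#N`, what does the barrier amount to, and how does its value depend on the kind of energy quoted?

Start from the drawn structures. In the diene `C/[CH:5]=[CH:9]/[CH:2]=[CH:1]/Cl` a methyl group sits on C5 and a chlorine atom on C1. In `N#C[CH:6]=[CH2:4]` the cyano group sits on C6, and C4 is an unsubstituted methylene end. C5-C6 forms and C1-C4 forms, which closes the six-membered ring of `C[C@H:5]1[CH:9]=[CH:2][C@@H:1](Cl)[CH2:4][C@H:6]1C#N`. C5-C9, C2-C1 and C6-C4 each drop to a single bond, while C9-C2 rises to a double bond. The reacting atoms make a ring of six atoms at the transition state, which is endo.

What would one expect from the structures alone? The forecaster reasoned that the cyano group should help the reaction and that the methyl group should help slightly. It thought that the two effects of the chlorine atom would roughly cancel. The forecaster argued that substituents on both diene ends would add to the barrier, and that turning the diene into its reactive shape would add some more. For the reaction energy, the forecaster reasoned that trading two pi bonds for two sigma bonds should release much energy, and that the substituents would change this amount only slightly.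

Now the convention: the level is ωB97M-V/def2-TZVP//B3LYP-D3(BJ)/def2-SVP in the gas phase and the energies are given in electronic energy, unless something else is named; a barrier is counted from the separated molecules. The saddle point then stands as an 18.4 kcal/mol barrier in electronic energy above the separated molecules at ωB97M-V/def2-TZVP//B3LYP-D3(BJ)/def2-SVP in the gas phase. The blind forecast of 22.0 kcal/mol for the barrier in electronic energy above the separated molecules at ωB97M-V/def2-TZVP//B3LYP-D3(BJ)/def2-SVP in the gas phase came out 3.6 kcal/mol too high. On the energy of the whole reaction, the blind forecast of -36.0 kcal/mol for the reaction energy in electronic energy between the separate, relaxed molecules of the two sides at ωB97M-V/def2-TZVP//B3LYP-D3(BJ)/def2-SVP in the gas phase came out 8.7 kcal/mol too high.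

Next come the other kinds of energy. Zero-point energy is the vibrational energy that a molecule keeps even in its lowest vibrational state. With it included, going from electronic energy to electronic energy with zero-point energy at B3LYP-D3(BJ)/def2-SVP in the gas phase raises the barrier, counted from the separated molecules, by 1.9 kcal/mol. One kind further, going from electronic energy to enthalpy at B3LYP-D3(BJ)/def2-SVP in the gas phase moves the barrier, counted from the separated molecules, by 0.9 kcal/mol, which counts as about the same. For the free energy, going from electronic energy to free energy (harmonic, 1 atm) at B3LYP-D3(BJ)/def2-SVP in the gas phase raises the barrier, counted from the separated molecules, by 14.9 kcal/mol. With the low modes treated separately, the result is a 33.6 kcal/mol barrier in free energy (low modes after Grimme, 1 atm) above the separated molecules at ωB97M-V/def2-TZVP//B3LYP-D3(BJ)/def2-SVP in the gas phase. Changing the standard state of the harmonic value leaves a 31.4 kcal/mol barrier in free energy (harmonic, 1 M) above the separated molecules at ωB97M-V/def2-TZVP//B3LYP-D3(BJ)/def2-SVP in the gas phase.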